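Problem: for the hydrogen shift `C=[CH:4]/[C:5](C)=[NH+:6]\[CH2-:8]>>C=[C:4]=[C:5](C)[NH:6][CH3:8]`, how high is the barrier above the reactant, and which of the two bonds to the shifting hydrogen, C4-H4 or C8-H4, is further along at the transition state? The convention for the answer is given in the next lines. The energies are electronic energies at B3LYP-D3/TZVP in the gas phase, each side as the set optimised it: the energies and the saddle point come from the RGD1 data set, which assigned the saddle point to this reaction with a trained classifier and reports no path followed from it at a DFT level. Ours are the bond orders (Wiberg, IAO basis) and the IAO charges, at B3LYP-D3(BJ)/def2-SVP on the set's geometries.

Solution. Read the structures as drawn. In the reactant, H4 sits on the vinylic carbon C4, C4 is bonded to C5, C5 carries a methyl group and a double bond to the positively charged N6, and N6 bears the negatively charged methylene carbon C8. In the product, the former H4 sits on C8, which has become a methyl group on a neutral nitrogen, and C4 is the central carbon of an allene. So C4-H4 breaks and C8-H4 forms. The reacting atoms H4, C4, C5, N6 and C8 form a ring of five atoms at the transition state.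

What height would one guess for the barrier? The forecaster reasoned that the anionic carbon C8 should act as a strong base kept close to H4, which would make the transfer cheaper. It argued that a vinylic bond to hydrogen should be strong and that the small ring would force a bent arrangement of carbon, hydrogen and carbon, which would add to the cost. The forecaster expected neutralising the separated charges to release energy. From the structures one would expect the breaking bond to hydrogen to be stretched in moderation at the saddle point. The forecaster expected the new bond to hydrogen to be a long one there.

For the climb, the calculation gives a barrier above the reactant that comes to 25.8 kcal/mol. On that height: the blind forecast of 18.0 kcal/mol for the barrier lies 7.8 kcal/mol under the calculated value. The balance between the two sides is a reaction energy that comes to -10.1 kcal/mol. The way back has a reverse barrier of 35.9 kcal/mol above the product.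

Now the geometry of the transfer. The optimised saddle point shows C8-H4 at 1.50 Å and C4-H4 at 1.36 Å at the transition state. For the forming bond, the forecast of 1.48 Å for C8-H4 is 0.02 Å shorter than the calculated value and counts as a hit. The forecast of 1.32 Å for C4-H4 is 0.04 Å shorter than the calculated value and counts as a hit.

How far has each bond come? In terms of bond order, C8-H4 has made 45% of its change in bond order, and C4-H4 has made 46% of its change in bond order. At the transition state, C4-H4 and C8-H4 are about equally far along.

Answer: a barrier of 25.8 kcal/mol above the reactant at B3LYP-D3/TZVP; C4-H4 and C8-H4 equally far along at the transition state.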